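`Clc1ccccc1[C:4]1=[CH:9][CH2:2][C:6](=[O:3])[CH2:5]1`

Two bonds have to be broken, C2-C6 and C5-C6, and two double bonds have to be made, C2-C9 and C4-C5, in `Clc1ccccc1[C:4]1=[CH:9][CH2:2][C:6](=[O:3])[CH2:5]1>>[O+:3]#[C-:6].Clc1ccccc1[C:4]([CH:9]=[CH2:2])=[CH2:5]`. The step drawn here, read from left to right, is a cheletropic loss of carbon monoxide from a cyclic ketone to a diene. The starting ketone is a five-membered ring of C6, C2, C9, C4 and C5. C6 is the carbonyl carbon, double-bonded to O3, and its two ring neighbours, C2 and C5, are methylene carbons. C9-C4 is the ring's double bond: C9 carries one hydrogen, and C4 carries a phenyl ring with a chlorine on the carbon ortho to the point of attachment. C6 leaves the ring with O3 as carbon monoxide, drawn with a triple bond between them, a formal negative charge on C6 and a formal positive charge on O3. C9-C4 drops to a single bond. The remaining four carbons make up the open-chain diene, in the line C5, C4, C9, C2, with C5 and C2 as its methylene ends and C4 and C9 as its inner carbons. All barriers rest on electronic energies from B3LYP-D3(BJ)/def2-SVP; the structures are the gas-phase ones throughout, and a solvent model is laid on them in single-point calculations; each barrier stands above the reactant at its lowest located minimum. In a conductor-like polarizable continuum model of acetonitrile this step's barrier is 55.7 kcal/mol; in the SMD (solvation model based on density) continuum model of acetonitrile it is 57.4 kcal/mol: a change of +1.7 kcal/mol. Among the steps counted for the class, 453 in all, the shifts centre on a median of +1.3 kcal/mol, with eight of ten inside +1.0 kcal/mol to +2.1 kcal/mol; this step, itself counted, lies within that span. When a further step of the class is taken up, the estimate of the barrier in the SMD model of acetonitrile is the value in the conductor-like model of acetonitrile plus 1.3 kcal/mol; the margin on that is 0.8 kcal/mol, the farthest that the span runs from its median; such a margin leaves each model's own error aside; at 0.8 kcal/mol the margin is over half of the median's 1.3 kcal/mol: the rule says which way the barrier shifts rather than how far. On the present step 55.7 kcal/mol plus 1.3 kcal/mol comes out at 57.0 kcal/mol; in the SMD model of acetonitrile the calculation finds 57.4 kcal/mol, and that leaves 0.4 kcal/mol, inside the margin; with nothing added the gap would be 1.7 kcal/mol.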